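Begin at the reactant end of the path, before any bond has started to change, with the step as drawn: `C[C:3](=[O:5])[C@H:4](C1CC1)[Si:9](C)(C)C>>C/[C:3]([O:5][Si:9](C)(C)C)=[CH:4]\C1CC1`. The step drawn here, read from left to right, is a 1,3-shift of a silyl group from carbon to oxygen.

What are you looking at on the left? The reactant `C[C:3](=[O:5])[C@H:4](C1CC1)[Si:9](C)(C)C` is a ketone. Its carbonyl carbon, C3, is double-bonded to O5, and it carries a methyl group and C4. Now look at C4. It carries four different groups: the carbonyl carbon C3, one hydrogen, a cyclopropyl group and the silicon atom Si9, which bears three methyl groups of its own. As drawn, C4 is a stereocentre. O5, at this end of the path, is bonded to C3 alone, and you see no formal charge on it.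

And on the right? The product `C/[C:3](=[CH:4]\C1CC1)[O:5][Si:9](C)(C)C` is a silyl enol ether. Here O5 stands between C3 and Si9, C3 has kept its methyl group, and a double bond joins C3 to C4. C4 now has three neighbours: C3, its hydrogen and the cyclopropyl group. The stereocentre of the left side is gone.

Which bonds change? Walk along the chain C4, C3, O5. C4 and O5 are both bonded to C3, so Si9 passes from one end of that chain to the other. Si9-C4 breaks. Si9-O5 forms. C4-C3 rises to a double bond. C3-O5 drops to a single bond. That gives you one bond formed, one bond broken and two bonds that change their order, all in the same step.

What stays as it was? Look at the groups around the reacting atoms. The methyl group stays on C3. The hydrogen and the cyclopropyl group stay on C4. The cyclopropyl group is a ring of three carbons, and you find that ring intact on both sides of the arrow. The three methyl groups stay on Si9 from left to right.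

A bond's progress is the share made of its change in Wiberg bond order from end to end of the path; the energies, electronic, in the gas phase, at B3LYP-D3(BJ)/def2-SVP, count from the minimum at the reactant end of the path. 31.8 kcal/mol up to the saddle point, -8.7 kcal/mol from end to end of the path. The saddle point has Si9-O5 at 1.98 Å (bond order 0.41) and Si9-C4 at 2.29 Å (bond order 0.35). At the saddle point the two forming and breaking bonds have come 54% of their way on the mean; its class, 136 steps computed alike, has a median of 54%, with eight of ten from 52% to 55%: this step lies at that median. Halved at the median of their reaction energies, -7.9 kcal/mol, these steps show a median of 53% at the saddle points of the more downhill half and of 54% in the other half: within a point of each other: in this class the two halves do not part; this step is of the more downhill half. Beside two other classes computed alike, from the most downhill on, each with its median reaction energy and the median of how far the bonds have come at its saddle points: a 1,3-dipolar cycloaddition of a nitrile oxide to a nitrile, 59 steps: -52.5 kcal/mol, 21%; a 1,3-dipolar cycloaddition of an azimine to an alkene, 202 steps: -29.3 kcal/mol, 39%; this step's class, 136 steps: -7.9 kcal/mol, 54%. Within 2 points of the median of this step's class: there lie eight of ten or more of its steps, and so much a next step of the class has to allow for.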